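`C=C[N:8]=[N+:7]=[N-:2].COC(=O)CC[C:5]#[CH:1]>>C=C[n:8]1[n:7][n:2][cH:1][c:5]1CCC(=O)OC`

`C=C[N:8]=[N+:7]=[N-:2].FC(F)(F)C[C:5]#[CH:1]>>C=C[n:8]1[n:7][n:2][cH:1][c:5]1CC(F)(F)F`

As drawn, from left to right, either reaction is a 1,3-dipolar cycloaddition of an azide to an alkyne.

The single change between the two structures lies in the alkyne: the (methoxycarbonyl)methyl member carries a (methoxycarbonyl)methyl group at the place where the trifluoromethyl member carries a trifluoromethyl group. The first of these groups is a methylene carbon bearing a methyl ester, and the second is one carbon bearing three fluorine atoms. The other molecule is vinyl azide in both members, a chain of three nitrogen atoms, N8, N7 and N2, with the vinyl group on N8. Each alkyne is terminal: C1 bears a hydrogen atom, and C5, the other carbon of the triple bond, bears a methylene carbon. The changed group is bonded to that methylene carbon. One atom lies between the group and C5. In both reactions two bonds form, N8-C5 and N2-C1, and as drawn no bond breaks. Each product is a triazole, a five-membered ring of three nitrogen atoms and two carbon atoms. The vinyl group stands on one ring nitrogen, the side chain with the changed group stands on the neighbouring ring carbon, and the other ring carbon keeps its hydrogen atom.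

Every barrier below is computed at B3LYP-D3(BJ)/def2-SVP in the gas phase; one set of geometries, from B3LYP-D3(BJ)/def2-SVP, serves both kinds of energy, and the harmonic frequencies come from there too; the two barriers have one kind of zero: the separated molecules; at 1.0 kcal/mol or less a gap counts as too close to call; for the free energies every molecule counts as an ideal gas at 1 atm and 298.15 K; two freely moving molecules have become one body at the saddle point, which trades translation and rotation for vibration, and the free energy counts this trade where the electronic energy does not.

The (methoxycarbonyl)methyl member comes to a barrier of 12.6 kcal/mol in electronic energy, the trifluoromethyl member to one of 13.9 kcal/mol: the (methoxycarbonyl)methyl member has the lower one, by 1.3 kcal/mol.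

In free energy the barrier is 26.1 kcal/mol for the (methoxycarbonyl)methyl member and 25.7 kcal/mol for the trifluoromethyl member; with 0.4 kcal/mol between the two, the barriers are too close to call.

The (methoxycarbonyl)methyl member's barrier moves by +13.5 kcal/mol from electronic energy to free energy, the trifluoromethyl member's by +11.8 kcal/mol: the gap (the trifluoromethyl member's barrier less the (methoxycarbonyl)methyl member's) goes from +1.3 kcal/mol to -0.4 kcal/mol and so moves by 1.7 kcal/mol.

With 420 pairs of 327 reactions of this class counted, by size, the median move is 12.5 kcal/mol for a barrier and 0.5 kcal/mol for a gap, and eight gaps of ten move by 1.0 kcal/mol or less; of the 226 pairs whose gap is called in electronic energy, the order is kept in free energy by 165, turned round by 3 and too close to call for 58; this pair is one of those counted.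

For a further pair of this class, the gap in electronic energy carries over to free energy as it is, within 1.0 kcal/mol in eight cases of ten; the barriers themselves move at least twice as far: 12.5 kcal/mol in the median against 0.5 kcal/mol; these numbers leave aside how near the harmonic treatment comes to the truth.

Here the gap moves by 1.7 kcal/mol and so lies beyond the 1.0 kcal/mol that eight of ten keep; the pair's order, called in electronic energy, comes too close to call in free energy.

How often such an estimate holds was counted on some computed cases of the class; for further cases it may hold less often.

Outside that comparison, on the same geometries, the more reliable ωB97M-V/def2-TZVP gives electronic barriers of 19.7 kcal/mol for the (methoxycarbonyl)methyl member and 20.2 kcal/mol for the trifluoromethyl member.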